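`C[N-:8][N+:7]#[C:6]C(F)(F)F.C1C[C:5](=[O:1])CCO1`

C6-O1 and N8-C5 are the two bonds to make in `C[N-:8][N+:7]#[C:6]C(F)(F)F.C1C[C:5](=[O:1])CCO1>>C[N:8]1[N:7]=[C:6](C(F)(F)F)[O:1][C:5]12CCOCC2`. As drawn, from left to right, this step is a 1,3-dipolar cycloaddition of a nitrile imine to a carbonyl group. The left side holds two molecules. The nitrile imine `C[N-:8][N+:7]#[C:6]C(F)(F)F` has a chain of three reacting atoms, N8, N7 and C6: N8 carries a negative formal charge, N7 carries a positive one, and N7 is triple-bonded to C6. A methyl group stands on N8, and a trifluoromethyl group stands on C6. Its partner `[O:1]=[C:5]1CCOCC1` is a cyclic ketone, a six-membered ring of five carbons and one oxygen, with the carbonyl carbon C5 across the ring from the ring oxygen. O1 is the carbonyl oxygen, double-bonded to C5. The right side holds one molecule, `C[N:8]1[N:7]=[C:6](C(F)(F)F)[O:1][C:5]12CCOCC2`, and every atom of the two starting molecules is present in it. The new bond C6-O1 joins the ketone's oxygen to the carbon end of the chain, and the new bond N8-C5 joins the nitrogen end of the chain to the carbonyl carbon. A five-membered ring closes through N8, N7, C6, O1 and C5. O1-C5 drops to a single bond. C6-N7 is triple on the left and double on the right, and the two formal charges on N7 and N8 are absent from the product. C5 has four single bonds on the right and belongs to both rings, making it a spiro centre. The geometries, the harmonic frequencies and the energies all come from one level, B3LYP-D3(BJ)/def2-SVP in the gas phase; a reaction energy here is the product side's energy less the reactant side's, taken between the separate, relaxed molecules of the two sides; throughout this class two molecules become one. This step has an electronic reaction energy of -53.1 kcal/mol; with zero-point energy it stands at -48.8 kcal/mol: a correction of +4.3 kcal/mol. Zero-point energy is what vibrations hold even at absolute zero; one molecule made from two has more vibrations than the two had together. For the 22,029 computed steps of whatever class in which two molecules become one, the largest with 28 non-hydrogen atoms, the corrections have their median at +4.5 kcal/mol; +3.4 kcal/mol to +5.6 kcal/mol holds four in five; for a step whose class is not counted, that gives: electronic reaction energy plus 4.5 kcal/mol, margin 1.1 kcal/mol. That count is mostly of cycloadditions, though, and a whole class of any kind can lie outside its margin. Narrowed to this class (67 counted steps) the median correction is +5.2 kcal/mol and four in five fall between +4.2 kcal/mol and +6.3 kcal/mol; this step's own correction lies inside that range. For a further step of the class: add 5.2 kcal/mol to its electronic reaction energy to obtain the one with zero-point energy; margin 1.1 kcal/mol, as far as that range reaches from the median; it is the correction's spread that the margin measures: how accurate the reaction energy is at this level is another matter. For this step the count of molecules alone leads to -48.6 kcal/mol, the calculation to -48.8 kcal/mol: a gap of 0.2 kcal/mol, inside the count's margin of 1.1 kcal/mol. Worked with the class's median, -53.1 kcal/mol plus 5.2 kcal/mol comes to -47.9 kcal/mol, 0.9 kcal/mol from the computed -48.8 kcal/mol, inside the class's margin of 1.1 kcal/mol; of the two the rule by the count of molecules lands nearer.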